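`C[O:6][C:2]Cl.C1CC1[SiH3:3]`

How high is the barrier of this step, and how much does that number differ from one level of theory to another?

Let us start from the drawing. One carbon, C2, carries a chlorine and, through O6, a methoxy group, and those are its two substituents. The silicon, Si3, carries a cyclopropyl group, a three-membered ring, and three hydrogens, one of which is H3. The reaction as drawn is `C[O:6][C:2]Cl.C1CC1[SiH3:3]>>C[O:6][C@@H:2](Cl)[SiH2:3]C1CC1`. The step drawn here, read from left to right, is an insertion of a singlet carbene into the Si-H bond of a hydrosilane. Reading the two sides, C2-Si3 forms, C2-H3 forms and Si3-H3 breaks in the same step, and C2 ends up with four substituents: chlorine, oxygen, silicon and hydrogen.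

The saddle point for this change and the minima on both sides were optimised at B3LYP-D3(BJ)/def2-SVP, and the other two levels here are single points on those structures. Two questions are open. What does going to each of those levels do to the barrier? And how high is the barrier at each one?

For the energies, what follows is electronic energy at B3LYP-D3(BJ)/def2-SVP in the gas phase, with each barrier counted from the separated molecules, wherever nothing else is named. Take the shifts one at a time, beginning with the level that has the same basis set as the geometry's own. Set against B3LYP-D3(BJ)/def2-SVP, ωB97X-D/def2-SVP//B3LYP-D3(BJ)/def2-SVP raises the barrier, counted from the separated molecules, by 5.7 kcal/mol; both barriers are in electronic energy in the gas phase. The remaining level has another functional and another basis set. Set against B3LYP-D3(BJ)/def2-SVP, ωB97M-V/def2-TZVP//B3LYP-D3(BJ)/def2-SVP raises the barrier, counted from the separated molecules, by 10.0 kcal/mol; both barriers are in electronic energy in the gas phase.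

Now the barriers themselves, in the same order of levels. The calculation finds a barrier of 12.2 kcal/mol in electronic energy above the separated molecules at B3LYP-D3(BJ)/def2-SVP in the gas phase. The second level gives a barrier of 17.9 kcal/mol in electronic energy above the separated molecules at ωB97X-D/def2-SVP//B3LYP-D3(BJ)/def2-SVP in the gas phase. The third gives a barrier of 22.2 kcal/mol in electronic energy above the separated molecules at ωB97M-V/def2-TZVP//B3LYP-D3(BJ)/def2-SVP in the gas phase.

What remains is the energy between the two sides of the drawing, level by level. The step as drawn has a -62.9 kcal/mol reaction energy in electronic energy between the separate, relaxed molecules of the two sides at B3LYP-D3(BJ)/def2-SVP in the gas phase. From the second level comes a -64.6 kcal/mol reaction energy in electronic energy between the separate, relaxed molecules of the two sides at ωB97X-D/def2-SVP//B3LYP-D3(BJ)/def2-SVP in the gas phase. From the third comes a -60.6 kcal/mol reaction energy in electronic energy between the separate, relaxed molecules of the two sides at ωB97M-V/def2-TZVP//B3LYP-D3(BJ)/def2-SVP in the gas phase.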